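The question is how high the barrier of `c12c(oc(=O)n1C(=O)NCCCCc1ccccc1)c[n:5]cc2.c1cc(F)ccc1[CH2:3][Br:9]>>[n+:5]1([CH2:3]c2ccc(F)cc2)cc2c(n(c(=O)o2)C(NCCCCc2ccccc2)=O)cc1.[Br-:9]` stands, and how long N5-C3 and C3-Br9 are at the saddle point. A forecaster had the two structures and the bonds that change before it, and it had no number of the calculation. In kind, the step is a halide displacement at carbon by the ring nitrogen of a pyridine-type ring.

The structures can be read directly. In the substrate a six-membered ring holds N5, which bears no substituent. That ring is fused to a five-membered ring with a ring oxygen, a ring carbonyl and a second ring nitrogen, and this nitrogen bears a carbonyl group linked to a phenylbutyl amide. In the fluorobenzyl bromide C3 bears Br9 and a para-fluorophenyl ring. In the products N5 is bonded to C3 and carries a positive charge, and Br9 stands alone as bromide.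

The forecaster reasoned that N5 would attack C3 from the rear in a single displacement of bromide. It reasoned that the separating charges would find stabilisation only in their mutual pull, which should push the barrier up. The forecaster thought that the benzylic position and the bromide leaving group should help. The forecaster argued that the cyclic carbamate and the acylated nitrogen would make N5 a poor nucleophile and raise the barrier again. The forecaster concluded that C3-Br9 should be stretched at the transition state and that N5-C3 should remain clearly longer than in the product.

The neural network potential OrbMol v2 yielded both geometries and energies. Gas-phase electronic energy is meant, measured from the isolated molecules, unless said otherwise. The computation yields a barrier that comes to 24.3 kcal/mol. The blind forecast of 19.0 kcal/mol for the barrier was 5.3 kcal/mol too low. One initial conformer underlies the barrier.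

Next comes the geometry around C3, which shows an angle N5-C3-Br9 of 164° at the saddle. Charges and Wiberg bond orders are from GFN2-xTB. The two changing bonds appear as N5-C3 with a bond order of 0.37 at the transition state and C3-Br9 with a bond order of 0.44. The substrate has given up charge at the transition state, and the fluorobenzyl bromide has taken up charge at the transition state.

Now the breaking bond: the optimised structures have C3-Br9 of length 1.96 Å at the path's start and C3-Br9 measuring 2.60 Å in the transition structure. The guess of 2.48 Å for C3-Br9 turned out 0.12 Å too short. For the forming bond, the computed structures give an N5-C3 length of 1.50 Å at the path's product end and N5-C3 measuring 1.92 Å in the transition state. The guess of 2.03 Å for N5-C3 was 0.11 Å too long. The potential stands in for ωB97M-V with def2-TZVPD.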